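`O=CC/[C:5]([CH2:4]C=O)=[O+:3]/[O-:2]`

Two methylene arms sit on C5, the carbon of the carbonyl oxide, and each arm ends in an aldehyde group. C5 is doubly bonded to O3, which bears a formal positive charge, and O3 is bonded to O2, which bears a formal negative charge. One arm starts at C4, a methylene carbon lying between C5 and an aldehyde carbon, and H4 is one of the two hydrogens on C4. The reaction as drawn is `O=CC/[C:5]([CH2:4]C=O)=[O+:3]/[O-:2]>>O=CC/[C:5](=[CH:4]/C=O)[O:3][OH:2]`. The step drawn here, read from left to right, is a 1,4-shift of a hydrogen from the syn alkyl group of a carbonyl oxide to its end oxygen. The C4-H4 bond breaks and the new O2-H4 bond forms. C5-O3 drops to a single bond, and C4-C5 rises to a double bond. The product `O=C/[CH:4]=[C:5](/CC=O)[O:3][OH:2]` is a hydroperoxide: O2 now bears the former H4, the formal charges are gone, and C4 bears one hydrogen and its aldehyde group on the new double bond.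

On geometries from B3LYP-D3(BJ)/def2-SVP throughout: electronic energies in the gas phase, with barriers from the reactant at its lowest located minimum. This step's barrier is 14.6 kcal/mol at B3LYP-D3(BJ)/def2-SVP and 16.0 kcal/mol at B3LYP-D3(BJ)/def2-TZVP: it moves by +1.4 kcal/mol. For that change the class's median is +1.3 kcal/mol over 52 steps computed alike; eight of ten lie between +0.6 kcal/mol and +1.8 kcal/mol; this step lies inside that span. The barrier at B3LYP-D3(BJ)/def2-SVP with the class's median added came within 0.7 kcal/mol of the barrier at B3LYP-D3(BJ)/def2-TZVP in eight of ten or more of these steps: allow for as much on a next step of the class. This step's own two misses: 1.4 kcal/mol with nothing added, 0.1 kcal/mol with the median added (15.9 kcal/mol against 16.0 kcal/mol); the second is within the allowance. This step is itself among the 52 steps counted.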